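The question is this: for the step `C=N/[C:3](N)=[C:9](/[C:8](=O)O)[NH2:5]>>C=N[C:3](N)([C:8](=O)O)[C-:9]=[NH2+:5]`, which bonds change, and how far apart do its barriers lie in two kinds of calculation? One bond has to be made and one has to be broken. C8-C3 forms. C8-C9 breaks. Its class: steps of two public data sets, computed anew, in which bonds between the same elements form, break and change their order in the same pattern.

The reactant is an open-chain alkene whose double bond joins C3 and C9, and neither of these two carbons carries a hydrogen. C3 bears an amino group and an imine nitrogen, and that imine nitrogen is doubly bonded to a methylene end. C9 bears the amino nitrogen N5 and the carboxylic acid carbon C8, which holds a carbonyl oxygen and a hydroxyl group. The molecule has no ring and no formal charge.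

The unit that changes its carbon is the whole carboxylic acid group: it leaves C9 and arrives at the neighbouring atom C3, with both oxygens still on C8. C3 and C9 stay bonded to each other, and C9-C3 drops to a single bond. C9-N5 rises to a double bond. No hydrogen changes its atom, and N5 has two hydrogens on both sides. The amino group on C3 and the imine unit are drawn alike in reactant and product.

What is new in the product is the bond from C3 to the carboxylic acid carbon, which leaves C3 with four single bonds. C9 now carries just two neighbours, C3 and N5, and a formal negative charge, while N5 carries a formal positive charge. The product is again an open chain, and its net charge is zero. At the saddle point, three of the four labelled atoms, C3, C8 and C9, form a three-membered ring, and C9-N5 lies outside it.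

Both barriers are electronic energies in the gas phase, counted from the minimum at the reactant end of the path, on geometries from B3LYP-D3(BJ)/def2-SVP. This step's barrier reads 64.0 kcal/mol at M06-2X/def2-TZVP and 63.2 kcal/mol at ωB97M-V/def2-TZVP, a move by -0.8 kcal/mol. Over 116 steps of the class, computed alike, that change has a median of -0.3 kcal/mol; its middle eight tenths run from -1.1 kcal/mol to +0.6 kcal/mol: this step lies inside that span. The class's median move, -0.3 kcal/mol, is small: what counts on a next step of this class computed alike is the allowance: the barrier at M06-2X/def2-TZVP with the median added came within 0.9 kcal/mol of the barrier at ωB97M-V/def2-TZVP in eight of ten or more of these steps. This step's own sum, 63.7 kcal/mol, misses its barrier at ωB97M-V/def2-TZVP by 0.5 kcal/mol: within the allowance; without the median added the miss is 0.8 kcal/mol; this step is itself among the 116 steps counted.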